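Bonds to break and make, read straight off `COC(OC)[C:4]1=[C:5](C#N)[C@H:7]2O[C@@H:1]1[CH:3]=[CH:6]2>>COC(OC)[C:4]#[C:5]C#N.o1[cH:7][cH:6][cH:3][cH:1]1`: C7-C5 and C1-C4 have to break, and no pair of atoms unbonded on the reactant side ends up bonded on the product side.

The step drawn here, read from left to right, is a retro-Diels-Alder loss of an alkyne from a 7-oxanorbornadiene to a furan.

The reactant `COC(OC)[C:4]1=[C:5](C#N)[C@@H:7]2[CH:6]=[CH:3][C@H:1]1O2` is a single bicyclic molecule: a six-membered carbon ring runs C1, C4, C5, C7, C6, C3, and an oxygen bridges C1 and C7. Inside that ring, C4-C5 and C6-C3 are drawn double. C4 carries the dimethoxymethyl group and C5 the cyano group, so the drawn double bond C4-C5 has a substituent at each end. C1 and C7 are saturated carbons with one hydrogen each, and they are the ring atoms that lose their bonds to C4 and C5.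

On the product side there are two molecules. `COC([C:4]#[C:5]C#N)OC` is the open-chain alkyne, with C4-C5 now drawn triple. `[cH:3]1[cH:6][cH:7]o[cH:1]1` is furan, a five-membered ring made of C1, C3, C6, C7 and the oxygen, where C1 and C7 are unsaturated ring carbons. In the alternating drawing of that ring, C7-C6 and C3-C1 gain double-bond character, and C6-C3 drops to a single bond.

Energies, geometries and harmonic frequencies alike come from B3LYP-D3(BJ)/def2-SVP, gas phase; the class is one in which one molecule becomes two; for both reaction energies the reactant side's energy is taken off the product side's: a difference between the separate, relaxed molecules of the two sides; free energies are for ideal gases at 298.15 K, each species at 1 atm.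

For this step the calculation gives a reaction energy of 17.0 kcal/mol in electronic energy and of 0.7 kcal/mol in free energy: its correction is -16.3 kcal/mol.

One molecule ends as two, so vibration has turned into free motion: the entropy term alone comes to -14.3 kcal/mol; the remaining -2.0 kcal/mol of the correction comes from zero-point energy and thermal enthalpy.

Whatever the class, over 8,144 computed steps in which one molecule becomes two, the largest with 24 non-hydrogen atoms, the median of the corrections is -15.1 kcal/mol and four in five fall between -17.1 kcal/mol and -13.3 kcal/mol; so a step of no known class is estimated by its electronic reaction energy less 15.1 kcal/mol, with 2.0 kcal/mol as the margin. The margin is too narrow for some kinds of splitting, though, which take off about 18 kcal/mol.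

Counting this class alone, 242 steps give a median correction of -15.6 kcal/mol, four in five between -17.3 kcal/mol and -14.8 kcal/mol; this step's own correction lies inside that range.

With the class known, take 15.6 kcal/mol off a further step's electronic reaction energy to get the one in free energy, with a margin of 1.7 kcal/mol, that range's farthest reach from its median; such a margin covers the correction alone and says nothing of how accurate either reaction energy is.

This step by the coarser rule: 1.9 kcal/mol, against 0.7 kcal/mol from the calculation, a gap of 1.2 kcal/mol, inside that rule's margin of 2.0 kcal/mol.

The class's rule, worked likewise: 17.0 kcal/mol less 15.6 kcal/mol gives 1.4 kcal/mol, 0.7 kcal/mol from the computed 0.7 kcal/mol, inside the class's margin of 1.7 kcal/mol; the nearer estimate is the class's.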